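The reactant `C[C:6](N)(/[CH:1]=[CH:3]\[NH2:8])[CH3:9]` carries everything the step needs within one chain. C6 is a quaternary carbon bearing two methyl groups, one of them C9, an amino group, and the alkene carbon C1. C1 is doubly bonded to C3, and C3 bears the second amino group, N8, one of whose hydrogens is H8. Counting H8, N8, C3, C1, C6 and C9 gives the six reacting atoms, which form a ring of six atoms at the transition state. In the drawn reaction, `C[C:6](N)(/[CH:1]=[CH:3]\[NH2:8])[CH3:9]>>[H]/[N:8]=[CH:3]/[CH:1]=[C:6](\C)N.[CH4:9]`, the N8-H8 bond breaks, the C6-C9 bond breaks, and C9-H8 forms, so that methane, `C`, leaves. In the remaining fragment `[H]/[N:8]=[CH:3]/[CH:1]=[C:6](\C)N` the N8-C3 bond rises to a double bond, C1-C3 drops to a single bond, and C6-C1 rises to a double bond.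

From the structures alone, a forecaster expected a demanding step. The forecaster reasoned that a methyl group on a quaternary carbon should be a poor departing group, and that the bond from nitrogen to hydrogen should also be costly to break. It reasoned that conjugation in the product and the amino group on C6 would help, yet it still expected the climb to be a costly one for this kind of hydrogen shift. The forecaster judged the carbon-carbon cleavage to be the hardest part, so it expected a late transition state. The forecaster thought that the bond from N8 to H8 would loosen first, and that the bond from C9 to H8 would become real only once the methyl carbon was pulling away from C6. It also expected the hydrogen shift to run ahead of the methyl departure, so that the path through its single transition state would show two stages.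

Two conventions are needed for what follows. For the bonds, charges are IAO charges and bond orders are Wiberg bond orders in the IAO basis. For the energies, energies are given in electronic energy at B3LYP-D3(BJ)/def2-SVP in the gas phase, unless something else is named, and a barrier is counted from the minimum at the reactant end of the path.

The place to look on the way up is the contact between the methyl carbon and the hydrogen on nitrogen, alongside the bond that ties the methyl group to C6: at 50% of the stretch of the path in which the bonds change the electronic energy at B3LYP-D3(BJ)/def2-SVP in the gas phase is 46.2 kcal/mol above the minimum at the reactant end of the path, with C9-H8 at 1.73 Å (bond order 0.17), N8-H8 at 1.08 Å (0.73), C6-C9 at 2.37 Å (0.44). As to the location of the saddle point, the transition state lies at 60% of the stretch of the path in which the bonds change. The blind forecast that the transition state would be late does not hold: judged by how far the bond changes have come, the transition state is central.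

The top of the path corresponds to a 47.9 kcal/mol barrier in electronic energy above the minimum at the reactant end of the path at B3LYP-D3(BJ)/def2-SVP in the gas phase. A single-point energy on the same geometry yields a 56.2 kcal/mol barrier in electronic energy above the minimum at the reactant end of the path at ωB97M-V/def2-TZVP//B3LYP-D3(BJ)/def2-SVP in the gas phase. Regarding the height, the blind forecast of 52.0 kcal/mol for the barrier in electronic energy above the minimum at the reactant end of the path at B3LYP-D3(BJ)/def2-SVP in the gas phase was 4.1 kcal/mol too high.

Beyond the saddle point the question is where H8 now sits between its two partners, and what remains between C6 and C9. The computed path shows that at 75% of the stretch of the path in which the bonds change the electronic energy at B3LYP-D3(BJ)/def2-SVP in the gas phase is 31.4 kcal/mol above the minimum at the reactant end of the path, with C9-H8 at 1.13 Å (bond order 0.80), N8-H8 at 1.60 Å (0.15), C6-C9 at 2.51 Å (0.06).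

What remains is how the changes are distributed over the path. For the two bonds to hydrogen, N8-H8 reaches half of its change at 65% of the stretch of the path in which the bonds change, and C9-H8 reaches half of its change at 65% of that stretch. For the carbon-carbon bond, C6-C9 reaches half of its change at 47% of that stretch. The forecast that the hydrogen shift would run ahead of the methyl departure does not hold: C6-C9 reaches half of its change before either bond to H8 does. Now the sequence of the two bonds to H8. The blind forecast that N8-H8 would change before C9-H8 along the path does not hold: along the path N8-H8 and C9-H8 change together. On the number of stages, the forecast that the path would run in two stages does not hold: along the path the bonds change in one stage.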